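The bonds that have to be made and broken here are named by the atom labels of the reaction as drawn: `CCC(=O)[C:8]1=[C:6](OC)[CH2:2][N:3]=[N:9][CH2:7]1>>CCC(=O)[C:8]([C:6](OC)=[CH2:2])=[CH2:7].[N:3]#[N:9]`. As drawn, from left to right, this step is a retro-Diels-Alder loss of dinitrogen from a 3,6-dihydropyridazine to a diene. The reactant is a single molecule, a six-membered ring that runs through C8, C6, C2, N3, N9 and C7 and closes back on C8. Two of its ring atoms are nitrogen, N3 and N9, joined to each other by a double bond. C2 and C7 are methylene carbons, each bonded to one of these nitrogens: C2 to N3, and C7 to N9. The remaining two ring atoms, C6 and C8, share the carbon-carbon double bond of the ring. C6 bears a methoxy group through its oxygen. C8 bears a propanoyl group through the carbonyl carbon, and so the two substituents stand on neighbouring ring carbons. Neither methylene carbon bears anything beyond its two hydrogens and its two ring neighbours. Two bonds break, C2-N3 and C7-N9, each of them tying a methylene carbon to nitrogen. C6-C8 drops to a single bond. C2-C6 rises to a double bond, and C8-C7 does the same. N3-N9 rises to a triple bond. The ring is gone: N3 and N9 depart as dinitrogen, and an open chain of four carbons remains, a diene with methylene ends at C2 and C7, the methoxy group on C6 and the propanoyl group on C8. Gas phase, electronic energies, barriers from the reactant at its lowest located minimum; the geometries come from B3LYP-D3(BJ)/def2-SVP. At B3LYP-D3(BJ)/def2-SVP this step's barrier is 11.4 kcal/mol, at B3LYP-D3(BJ)/def2-TZVP 9.4 kcal/mol: a move by -2.0 kcal/mol. Of its class 326 steps are computed alike: for them that move has a median of -1.7 kcal/mol, and eight of ten lie between -2.0 kcal/mol and -1.2 kcal/mol: this step lies at the lower edge of that span. What to allow for on a next step of this class computed alike: 0.5 kcal/mol around the barrier at B3LYP-D3(BJ)/def2-SVP with the class's median added, as in eight of ten or more of these steps. On this step itself 11.4 kcal/mol with the median added gives 9.7 kcal/mol, 0.3 kcal/mol from the 9.4 kcal/mol at B3LYP-D3(BJ)/def2-TZVP: within that allowance.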